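`C/[CH:4]=[CH:7]\[C:2](N)=[N:8]\O`

The step asks for one new bond and a rearrangement of three others. C4-N8 forms, joining the methyl-bearing alkene carbon C4 to the oxime nitrogen N8. In the drawn structures C7-C4 drops to a single bond, C2-C7 rises to a double bond, and C2-N8 drops to a single bond. The reactant `C/[CH:4]=[CH:7]\[C:2](N)=[N:8]\O` is an open chain in which C4, C7, C2 and N8 stand in a row; the amino group sits on C2 and the hydroxyl group on N8. The product `C[C@H:4]1[N:8](O)[C:2](N)=[CH:7]1` is a four-membered ring, and C4 has become a stereocentre carrying the methyl group. At the saddle point the reacting atoms form a ring of four atoms.

The saddle point and the minima on both sides were optimised at B3LYP-D3(BJ)/def2-SVP, and every other level discussed below enters as a single point on those geometries. Two questions are open. How high is the barrier of this ring closure, and how much does the number move when the level is changed?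

A convention comes before the energies: unless something else is named, an energy here is an electronic energy at B3LYP-D3(BJ)/def2-SVP in the gas phase, and a barrier is counted from the minimum at the reactant end of the path. For the closure the calculation gives a barrier of 44.4 kcal/mol in electronic energy above the minimum at the reactant end of the path at B3LYP-D3(BJ)/def2-SVP in the gas phase. For the energy of the ring relative to the open chain it gives a reaction energy in electronic energy between the minima at the two ends of the path at B3LYP-D3(BJ)/def2-SVP in the gas phase that comes to 26.2 kcal/mol.

What does the dispersion term contribute to the barrier? The calculation gives a barrier of 44.8 kcal/mol in electronic energy above the minimum at the reactant end of the path at B3LYP/def2-SVP//B3LYP-D3(BJ)/def2-SVP in the gas phase, and at B3LYP-D3(BJ)/def2-SVP, in electronic energy, the D3(BJ) dispersion term moves the barrier, counted from the minimum at the reactant end of the path, by 0.4 kcal/mol, which counts as about the same.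

Next come the two levels with the triple-zeta basis set. The calculation gives a barrier of 46.3 kcal/mol in electronic energy above the minimum at the reactant end of the path at M06-2X/def2-TZVP//B3LYP-D3(BJ)/def2-SVP in the gas phase. In terms of the shift, set against B3LYP-D3(BJ)/def2-SVP, M06-2X/def2-TZVP//B3LYP-D3(BJ)/def2-SVP raises the barrier, counted from the minimum at the reactant end of the path, by 1.9 kcal/mol, both in electronic energy in the gas phase. The same level yields a reaction energy in electronic energy between the minima at the two ends of the path at M06-2X/def2-TZVP//B3LYP-D3(BJ)/def2-SVP in the gas phase that comes to 24.3 kcal/mol.

The remaining level yields a barrier of 44.7 kcal/mol in electronic energy above the minimum at the reactant end of the path at ωB97M-V/def2-TZVP//B3LYP-D3(BJ)/def2-SVP in the gas phase. It also yields a reaction energy in electronic energy between the minima at the two ends of the path at ωB97M-V/def2-TZVP//B3LYP-D3(BJ)/def2-SVP in the gas phase that comes to 23.9 kcal/mol. As for the shift of the barrier, set against B3LYP-D3(BJ)/def2-SVP, ωB97M-V/def2-TZVP//B3LYP-D3(BJ)/def2-SVP moves the barrier, counted from the minimum at the reactant end of the path, by 0.3 kcal/mol, which counts as about the same, both in electronic energy in the gas phase.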